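The bonds to be made and broken in `CS[C:6]([O:1][C@@H:3](CCOC(C)=O)[CH2:8]C)=[S:2]>>CC(=O)OCC/[CH:3]=[CH:8]/C.CS[C:6](=[O:1])[SH:2]` are three: H8-S2 forms, and H8-C8 and C3-O1 break. As drawn, from left to right, this step is a Chugaev elimination.

What do the drawn structures say about the atoms around these bonds? C6 carries O1, S2 and a sulfur bound to a methyl group, and O1 links it to C3. C8 stands next to C3 and bears H8 and a methyl group, while the chain on C3 ends in the ester group. On the product side, C8-C3 rises to a double bond, O1-C6 rises to a double bond and C6-S2 drops to a single bond. The alkene `C/[CH:8]=[CH:3]/CCOC(C)=O` leaves beside `CS[C:6](=[O:1])[SH:2]`, with the former H8 now on S2.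

Where was the saddle point of this step located? There the reacting atoms H8, S2, C6, O1, C3 and C8 form a ring of six atoms, and this structure, with the minima on both sides, was optimised at B3LYP-D3(BJ)/def2-SVP in gas phase. Every other level named from here on is a single point on those optimised structures.

How high is the barrier at the level of the geometry? Unless something else is named, an energy here is an electronic energy at B3LYP-D3(BJ)/def2-SVP in the gas phase and a barrier is counted from the reactant at its lowest located minimum. The calculation gives a barrier that comes to 34.1 kcal/mol above the reactant at its lowest located minimum, in electronic energy at B3LYP-D3(BJ)/def2-SVP in the gas phase.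

What does B3LYP-D3(BJ)/def2-TZVP give on the same geometries? On those geometries, the step has a barrier that comes to 32.6 kcal/mol above the reactant at its lowest located minimum, in electronic energy at B3LYP-D3(BJ)/def2-TZVP//B3LYP-D3(BJ)/def2-SVP in the gas phase.

And M06-2X/6-311+G(d,p)? On the same geometries, the step shows a barrier that comes to 40.1 kcal/mol above the reactant at its lowest located minimum, in electronic energy at M06-2X/6-311+G(d,p)//B3LYP-D3(BJ)/def2-SVP in the gas phase.

Which reaction energy goes with the step at these three levels? For the level of the optimisation, the step has a reaction energy that comes to 15.9 kcal/mol between the separate, relaxed molecules of the two sides, in electronic energy at B3LYP-D3(BJ)/def2-SVP in the gas phase. Next stands a reaction energy that comes to 9.9 kcal/mol between the separate, relaxed molecules of the two sides, in electronic energy at B3LYP-D3(BJ)/def2-TZVP//B3LYP-D3(BJ)/def2-SVP in the gas phase. The third entry is a reaction energy that comes to 15.2 kcal/mol between the separate, relaxed molecules of the two sides, in electronic energy at M06-2X/6-311+G(d,p)//B3LYP-D3(BJ)/def2-SVP in the gas phase.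

How far does each of the other two barriers stand from the one at the level of the geometry? In the order used above, with B3LYP-D3(BJ)/def2-SVP as the reference, B3LYP-D3(BJ)/def2-TZVP//B3LYP-D3(BJ)/def2-SVP gives a barrier, counted from the reactant at its lowest located minimum, that is 1.5 kcal/mol lower, in electronic energy in the gas phase. For the remaining level, with B3LYP-D3(BJ)/def2-SVP as the reference, M06-2X/6-311+G(d,p)//B3LYP-D3(BJ)/def2-SVP gives a barrier, counted from the reactant at its lowest located minimum, that is 6.0 kcal/mol higher, in electronic energy in the gas phase.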